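The bonds to be made and broken are read from the drawn reaction, `CC(=O)[C:5]#[N+:7][O-:2].C[C:3]#[C:8]C#N>>CC(=O)[c:5]1[n:7][o:2][c:8](C#N)[c:3]1C`. As drawn, from left to right, this step is a 1,3-dipolar cycloaddition of a nitrile oxide to an alkyne. Two bonds form, C5-C3 and O2-C8, and none has to break outright: every pair of atoms joined in the reactants stays joined in the product. The nitrile oxide supplies three reacting atoms in a row. C5 is its carbon end; it carries an acetyl group and is triple-bonded to N7. N7 bears the formal positive charge and is singly bonded to O2, the oxygen end, which bears the formal negative charge. The alkyne supplies two reacting atoms, C3 and C8, joined by a triple bond. C3 carries a methyl group and C8 carries a cyano group, whose own triple bond stays outside the reaction. The drawing fixes the orientation of the partners: the acetyl-bearing C5 meets the methyl-bearing C3, and O2 meets the cyano-bearing C8. Neither C3, C8 nor C5 carries hydrogen. At the saddle point the reacting atoms form a ring of five atoms. The product is an isoxazole: C5-C3 and O2-C8 close a five-membered ring, in which the former triple bonds C5-N7 and C3-C8 are drawn as double bonds, N7-O2 is drawn single as in the reactant, and the formal charges are gone. The ring carbons C5, C3 and C8 bear the acetyl, methyl and cyano groups respectively. Barriers from the separated molecules, in electronic energy, in the gas phase, on geometries optimised at B3LYP-D3(BJ)/def2-SVP. This step's barrier is 10.4 kcal/mol at B3LYP-D3(BJ)/def2-SVP and 15.3 kcal/mol at ωB97M-V/def2-TZVP: it moves by +4.9 kcal/mol. That move has a median of +4.4 kcal/mol in its class (111 steps computed alike) and runs from +3.4 kcal/mol to +6.1 kcal/mol in eight of ten: this step lies inside that span. For a next step of this class computed alike: add the class's median to the barrier at B3LYP-D3(BJ)/def2-SVP and allow for 1.7 kcal/mol: in eight of ten or more of these steps the sum lay that near the barrier at ωB97M-V/def2-TZVP. For this step too the sum came within the allowance: 14.8 kcal/mol, 0.5 kcal/mol from its barrier at ωB97M-V/def2-TZVP; without the median added the miss is 4.9 kcal/mol; this step is one of the 111 steps counted.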